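What does it cost a chain of one carbon and two oxygens to close on itself?

Here is the step as drawn: `COC(=O)C1(C)CC[C:7](=[O+:2][O-:4])CC1>>COC(=O)C1(C)CC[C:7]2(CC1)[O:2][O:4]2`. The step drawn here, read from left to right, is a closure of a carbonyl oxide to a dioxirane.

I start with what the drawing gives me. The starting material is built on a six-membered carbon ring. One ring carbon, C7, is double-bonded to O2, which bears a formal plus charge, and O2 is bonded to O4, which bears a formal minus charge. The ring carbon across from C7 carries a methyl group and the ester group. Neither of these groups sits on a reacting atom, and the two neighbours of C7 are plain ring methylene groups. In the product, a three-membered ring of one carbon and two oxygens shares its carbon with the six-membered ring. One new bond forms, C7-O4, and C7-O2 drops to a single bond.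

That leaves plain questions for the saddle point. How close has O4 come to C7 there? The optimised structure has C7-O4 at 1.99 Å at the transition state. How far has each bond moved? Charges are IAO charges and bond orders are Wiberg bond orders in the IAO basis, at B3LYP-D3(BJ)/def2-SVP. The two carbon-oxygen bonds show a bond order of 0.38 for C7-O4 at the transition state and a bond order of 1.33 for C7-O2. C7-O4 stands at 12% of its change in bond order. The saddle point is early.

What happens to the charge on the two atoms that are joining? For C7, the calculation has 0.29 e on C7 at the reactant end of the path, then 0.43 e on C7 at the transition state. O4 shows -0.46 e on O4 at the reactant end of the path, then -0.43 e on O4 at the transition state.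

Does the path stop anywhere between the two drawn structures? The path has a single stage.

Now the question from the top: how high is the climb? What follows is electronic energy at ωB97M-V/def2-TZVP on geometries from B3LYP-D3(BJ)/def2-SVP in the gas phase, with each barrier counted from the reactant at its lowest located minimum, wherever nothing else is named. The calculation gives a 22.0 kcal/mol barrier at ωB97M-V/def2-TZVP//B3LYP-D3(BJ)/def2-SVP in the gas phase, in electronic energy, above the reactant at its lowest located minimum.

I pick a solvent before anything else. What does the medium do to this climb? Take a polar choice and a greasy one. At B3LYP-D3(BJ)/def2-SVP, in electronic energy, the SMD (solvation model based on density) continuum model of acetonitrile in place of the gas phase moves the barrier, counted from the reactant at its lowest located minimum, by 0.6 kcal/mol: the two values count as about the same. At B3LYP-D3(BJ)/def2-SVP, in electronic energy, the SMD (solvation model based on density) continuum model of toluene in place of the gas phase moves the barrier, counted from the reactant at its lowest located minimum, by 0.3 kcal/mol: the two values count as about the same.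

Where does the step end? The closed ring has C7-O4 at 1.39 Å at the product end of the path. The step finishes with a reaction energy of -25.3 kcal/mol at ωB97M-V/def2-TZVP//B3LYP-D3(BJ)/def2-SVP in the gas phase, in electronic energy, between the reactant and the product, each at its lowest located minimum.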